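Question: Trace the step `CC(=O)[C:2]#[N+:4][N-:8]C.C[C:6](C=O)=[CH2:5]>>CC(=O)[C:2]1=[N:4][N:8](C)[CH2:5][C@:6]1(C)C=O` from its reactant end to its product end, and give the height of its barrier.

Answer: Two bonds have to be made, C2-C6 and N8-C5, and the drawing shows no bond that breaks outright. C6-C5 drops to a single bond. C2-N4 is drawn as a triple bond on the left and as a double bond on the right.

Now the structures, atom by atom. In `C[N-:8][N+:4]#[C:2]C(C)=O` C2 carries the acetyl group and is joined to N4, which bears a formal positive charge. N4 is joined to N8, which bears a formal negative charge and a methyl group. In `[CH2:5]=[C:6](C)C=O` C5 is a methylene end, doubly bonded to C6, and C6 carries a methyl group and a formyl group. The drawing of `CC(=O)[C:2]1=[N:4][N:8](C)[CH2:5][C@:6]1(C)C=O` carries no formal charges. There C2, N4, N8, C5 and C6 make a five-membered ring, with C2 and N4 doubly bonded in it. C2 keeps the acetyl group. N8 is bonded to N4, to C5 and to its methyl group. C5 is a ring methylene joined to N8 and C6, and C6 is a quaternary carbon with four carbon neighbours: C2, C5, the methyl carbon and the formyl carbon.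

As drawn, from left to right, this step is a 1,3-dipolar cycloaddition of a nitrile imine to an alkene.

The drawing carries no numbers, and two conventions come next. Energies are given in electronic energy at B3LYP-D3(BJ)/def2-SVP in the gas phase and a barrier is counted from the complex of the two partners, unless something else is named. The bond orders are of Wiberg's kind, in the IAO basis.

How far apart stand C2 and C6, and N8 and C5, near the start of the stretch in which the bonds change? 3% into the stretch of the path in which the bonds change, the electronic energy at B3LYP-D3(BJ)/def2-SVP in the gas phase stands at 6.9 kcal/mol above the complex of the two partners; C2-C6 is 2.75 Å long (bond order 0.04), N8-C5 is 2.60 Å long (0.08).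

Where on the path does the transition state lie? The transition state comes at 34% of the stretch of the path in which the bonds change.

How far have the bond changes come there? Judged by how far the bond changes have come at the transition state, 22% on average (under 40% early, over 60% late), the transition state is early; the per cent of the stretch says where it lies on the way, which is another measure.

How high does the transition state stand? The climb comes out as a 10.0 kcal/mol barrier at B3LYP-D3(BJ)/def2-SVP in the gas phase, in electronic energy, above the complex of the two partners. Beside it the calculation places an 11.8 kcal/mol barrier at ωB97M-V/def2-TZVP//B3LYP-D3(BJ)/def2-SVP in the gas phase, in electronic energy, above the complex of the two partners.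

The path has a single stage.

Which lengths and bond orders do C2-C6 and N8-C5 have past the transition state? 75% into the stretch of the path in which the bonds change, the electronic energy at B3LYP-D3(BJ)/def2-SVP in the gas phase stands at 12.9 kcal/mol below the complex of the two partners; C2-C6 is 1.97 Å long (bond order 0.67), N8-C5 is 1.80 Å long (0.77).

The point at 75% of that stretch is not the path's end: its energy stands 44.1 kcal/mol above the minimum at the product end of the path. The step has a -57.0 kcal/mol reaction energy at B3LYP-D3(BJ)/def2-SVP in the gas phase, in electronic energy, between the minima at the two ends of the path.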